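`CCC/[CH:9]=[CH:4]/[O:8][CH2:6][C:2]#[CH:3]`

What does replacing the propyl group on C9 with an ethoxycarbonyl group do to this rearrangement?

Let us begin with the drawings. The propyl member is `CCC/[CH:9]=[CH:4]/[O:8][CH2:6][C:2]#[CH:3]>>CCC[C@H:9]([CH:3]=[C:2]=[CH2:6])[CH:4]=[O:8]`, and the ethoxycarbonyl member is `CCOC(=O)/[CH:9]=[CH:4]/[O:8][CH2:6][C:2]#[CH:3]>>CCOC(=O)[C@H:9]([CH:3]=[C:2]=[CH2:6])[CH:4]=[O:8]`. Follow the chain of reacting atoms: C9 is double-bonded to C4, C4 is attached to O8, O8 to C6, C6 to C2, and C2 is triple-bonded to C3. The varied group sits directly on C9, an atom that gains a bond. In the ethoxycarbonyl member, this places a carbonyl group right on C9. In the same step, C9-C3 forms and O8-C6 breaks, C4-O8 rises to a double bond and C9-C4 drops to a single bond. The alkyne also becomes an allene across C3, C2 and C6. At the transition state, the reacting atoms form a ring of six atoms.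

Now for what a forecaster made of these structures before any calculation. The forecaster pictured a polarised transition state with negative charge gathering on the O8-C4-C9 unit. It reasoned that a carbonyl group on C9 would spread this charge and lower the energy of the transition state. It thought a propyl group would offer no such help. The forecaster expected conjugation of the ester in the reactant to offset only part of this gain. The forecaster concluded that the ethoxycarbonyl member would have the lower barrier, and it guessed a size for the gap.

Barriers are counted from the reactant at its lowest located minimum; unless something else is named they are given in electronic energy, in the gas phase, at ωB97M-V/def2-TZVP//B3LYP-D3(BJ)/def2-SVP. On the ordering of the two members, the blind forecast that the ethoxycarbonyl member would have the lower barrier does not hold: the barrier in electronic energy above the reactant at its lowest located minimum at ωB97M-V/def2-TZVP//B3LYP-D3(BJ)/def2-SVP in the gas phase for the ethoxycarbonyl member, 34.7 kcal/mol, is higher than that for the propyl member, 31.1 kcal/mol. The blind forecast of 2.0 kcal/mol for the gap by which the ethoxycarbonyl member would lie below the other, both barriers taken in electronic energy above the reactant at its lowest located minimum at ωB97M-V/def2-TZVP//B3LYP-D3(BJ)/def2-SVP in the gas phase, came out 5.6 kcal/mol too large. Set side by side, the barrier in electronic energy above the reactant at its lowest located minimum at ωB97M-V/def2-TZVP//B3LYP-D3(BJ)/def2-SVP in the gas phase of the propyl member lies 3.6 kcal/mol below that of the ethoxycarbonyl member.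

Now look at each transition state. The changed group stands on C9. The bonds to ask about are C9-C3 and then O8-C6. The bond orders are of Wiberg's kind, in the IAO basis, at B3LYP-D3(BJ)/def2-SVP. The two members are about the same in the mean share of their change in bond order that the two forming and breaking bonds have made, the share of its change in bond order that C9-C3 has made and the share of its change in bond order that O8-C6 has made, all at the transition state. As for position along the path, the transition state is early in both members. Turning to how evenly the bonds change, the synchronicity at the transition state of the propyl member, 0.91, is larger than that at the transition state of the ethoxycarbonyl member, 0.81.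

At the end of the step, the reaction energy in electronic energy between the separate, relaxed molecules of the two sides at ωB97M-V/def2-TZVP//B3LYP-D3(BJ)/def2-SVP in the gas phase for the propyl member, -22.7 kcal/mol, is lower than that for the ethoxycarbonyl member, -15.7 kcal/mol. Finally, the two transition states give a second pair of barriers: the barrier in electronic energy above the reactant at its lowest located minimum at B3LYP-D3(BJ)/def2-SVP in the gas phase for the propyl member, 26.8 kcal/mol, is lower than that for the ethoxycarbonyl member, 30.2 kcal/mol.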